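In `Brc1ccc[c:2]([N:4]=[N+:1]=[N-:7])[n:3]1` the azide chain N4, N1, N7 hangs on C2, and C2 is bonded directly to the ring nitrogen N3. The other ring carbon bonded to N3 carries a bromine. The step as drawn is `Brc1ccc[c:2]([N:4]=[N+:1]=[N-:7])[n:3]1>>Brc1ccc[c:2]2[n:4][n:1][n:7][n:3]12`.

As drawn, from left to right, this step is an azide-tetrazole ring closure.

Which bond is new? The one new bond is N3-N7, between the ring nitrogen and the terminal azide nitrogen. The product carries a five-membered ring fused to the six-membered ring.

What should the closure cost? The forecaster expected the azide chain to bend and the lone pair of N3 to align with N7. It reasoned that the transition state would be somewhat dipolar.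

And where should the closed form lie? The forecaster reasoned that a new aromatic ring would compete with what the pyridine ring gives up. It argued that the bromine would drain electron density from N3 and push against closure. The forecaster judged the two forms to be close in energy, with the closed form very slightly uphill.

How high is the barrier? The level is ωB97M-V/def2-TZVP//B3LYP-D3(BJ)/def2-SVP in the gas phase and the energies are given in electronic energy, unless something else is named; a barrier is counted from the reactant at its lowest located minimum. The calculation gives a barrier in electronic energy above the reactant at its lowest located minimum at ωB97M-V/def2-TZVP//B3LYP-D3(BJ)/def2-SVP in the gas phase that comes to 21.7 kcal/mol. The blind forecast of 23.0 kcal/mol for the barrier in electronic energy above the reactant at its lowest located minimum at ωB97M-V/def2-TZVP//B3LYP-D3(BJ)/def2-SVP in the gas phase was 1.3 kcal/mol too high, which counts as a hit.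

Does that figure depend on the kind of energy? Next in line stands a barrier in electronic energy with zero-point energy above the reactant at its lowest located minimum at ωB97M-V/def2-TZVP//B3LYP-D3(BJ)/def2-SVP in the gas phase that comes to 21.2 kcal/mol. Then comes a barrier in enthalpy above the reactant at its lowest located minimum at ωB97M-V/def2-TZVP//B3LYP-D3(BJ)/def2-SVP in the gas phase that comes to 20.6 kcal/mol.

What about the quantity that enters a rate? The free energy of activation is the free-energy difference between the saddle point and the reactant. For this step the calculation has a barrier in free energy (harmonic, 1 atm) above the reactant at its lowest located minimum at ωB97M-V/def2-TZVP//B3LYP-D3(BJ)/def2-SVP in the gas phase that comes to 22.1 kcal/mol. A different treatment of the low modes gives a barrier in free energy (low modes after Grimme, 1 atm) above the reactant at its lowest located minimum at ωB97M-V/def2-TZVP//B3LYP-D3(BJ)/def2-SVP in the gas phase that comes to 21.9 kcal/mol. The standard state is the remaining choice, with a barrier in free energy (harmonic, 1 M) above the reactant at its lowest located minimum at ωB97M-V/def2-TZVP//B3LYP-D3(BJ)/def2-SVP in the gas phase that comes to 22.1 kcal/mol and a barrier in free energy (low modes after Grimme, 1 M) above the reactant at its lowest located minimum at ωB97M-V/def2-TZVP//B3LYP-D3(BJ)/def2-SVP in the gas phase that comes to 21.9 kcal/mol.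

Where does the count begin? The reactant has a lowest minimum, and the path has a minimum at its reactant end. The end of the path offers a barrier in electronic energy above the minimum at the reactant end of the path at ωB97M-V/def2-TZVP//B3LYP-D3(BJ)/def2-SVP in the gas phase that comes to 21.7 kcal/mol.

Where does the step lead? The closure ends at a reaction energy in electronic energy between the minima at the two ends of the path at ωB97M-V/def2-TZVP//B3LYP-D3(BJ)/def2-SVP in the gas phase that comes to 0.7 kcal/mol. Next comes a reaction energy in electronic energy between the separate, relaxed molecules of the two sides at ωB97M-V/def2-TZVP//B3LYP-D3(BJ)/def2-SVP in the gas phase that comes to 0.7 kcal/mol. Beside these stands a reaction energy in electronic energy between the minima at the two ends of the path at B3LYP-D3(BJ)/def2-SVP in the gas phase that comes to 6.3 kcal/mol. The blind forecast of 1.0 kcal/mol for the reaction energy in electronic energy between the separate, relaxed molecules of the two sides at ωB97M-V/def2-TZVP//B3LYP-D3(BJ)/def2-SVP in the gas phase was 0.3 kcal/mol too high, which counts as a hit.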